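`C[C:4]#[N+:8][S-:1].CO[C:5]#[CH:3]`

Two bonds have to be made in this step, C4-C5 and S1-C3, and no bond is broken outright. In `C[C:4]#[N+:8][S-:1]` the carbon C4 carries a methyl group and is triply bonded to N8, which in turn holds S1; N8 bears the formal positive charge and S1 the formal negative one. In `[CH:3]#[C:5]OC` the triple bond C5-C3 joins the carbon bearing the methoxy group to the terminal carbon with its hydrogen. C4-N8 and C5-C3, triple as drawn on the left, are ring bonds on the right. The new bond C4-C5 links the two carbons that bear substituents, and the new bond S1-C3 closes the ring, so `CO[c:5]1[cH:3][s:1][n:8][c:4]1C` has a five-membered ring of S1, N8, C4, C5 and C3.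

The saddle point of this step and the minima on both sides were optimised at B3LYP-D3(BJ)/def2-SVP; every other level here is a single point on those geometries. How high is the barrier at that level, and how far does the number differ at the others? What follows is electronic energy at B3LYP-D3(BJ)/def2-SVP in the gas phase wherever nothing else is named, with each barrier counted from the separated molecules.

The shifts come by name. Opening the series, on the same basis set, set against B3LYP-D3(BJ)/def2-SVP, B3LYP/def2-SVP//B3LYP-D3(BJ)/def2-SVP raises the barrier, counted from the separated molecules, by 5.9 kcal/mol, both in electronic energy in the gas phase. Still on that basis set, set against B3LYP-D3(BJ)/def2-SVP, PBE0-D3(BJ)/def2-SVP//B3LYP-D3(BJ)/def2-SVP moves the barrier, counted from the separated molecules, by 0.2 kcal/mol, which counts as about the same, both in electronic energy in the gas phase. Next stand two basis sets under one functional name: set against B3LYP-D3(BJ)/def2-SVP, M06-2X/6-31G(d)//B3LYP-D3(BJ)/def2-SVP raises the barrier, counted from the separated molecules, by 3.6 kcal/mol, both in electronic energy in the gas phase. With the second of that pair, set against B3LYP-D3(BJ)/def2-SVP, M06-2X/6-311+G(d,p)//B3LYP-D3(BJ)/def2-SVP raises the barrier, counted from the separated molecules, by 4.8 kcal/mol, both in electronic energy in the gas phase. Closing the series, set against B3LYP-D3(BJ)/def2-SVP, ωB97X-D/def2-TZVP//B3LYP-D3(BJ)/def2-SVP raises the barrier, counted from the separated molecules, by 6.7 kcal/mol, both in electronic energy in the gas phase.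

Now the barriers themselves, in that order, headed by the geometry's own level. The calculation arrives at a barrier of 6.7 kcal/mol in electronic energy above the separated molecules at B3LYP-D3(BJ)/def2-SVP in the gas phase. The next entry is a barrier of 12.7 kcal/mol in electronic energy above the separated molecules at B3LYP/def2-SVP//B3LYP-D3(BJ)/def2-SVP in the gas phase. Then comes a barrier of 6.5 kcal/mol in electronic energy above the separated molecules at PBE0-D3(BJ)/def2-SVP//B3LYP-D3(BJ)/def2-SVP in the gas phase. The pair of basis sets opens with a barrier of 10.4 kcal/mol in electronic energy above the separated molecules at M06-2X/6-31G(d)//B3LYP-D3(BJ)/def2-SVP in the gas phase. Its second member brings a barrier of 11.5 kcal/mol in electronic energy above the separated molecules at M06-2X/6-311+G(d,p)//B3LYP-D3(BJ)/def2-SVP in the gas phase. The list closes with a barrier of 13.5 kcal/mol in electronic energy above the separated molecules at ωB97X-D/def2-TZVP//B3LYP-D3(BJ)/def2-SVP in the gas phase.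

And the step as a whole, from the two open-chain partners to the closed ring? The geometry's own level comes to a reaction energy of -87.0 kcal/mol in electronic energy between the separate, relaxed molecules of the two sides at B3LYP-D3(BJ)/def2-SVP in the gas phase. Beside it stands a reaction energy of -80.5 kcal/mol in electronic energy between the separate, relaxed molecules of the two sides at B3LYP/def2-SVP//B3LYP-D3(BJ)/def2-SVP in the gas phase. Next is a reaction energy of -96.9 kcal/mol in electronic energy between the separate, relaxed molecules of the two sides at PBE0-D3(BJ)/def2-SVP//B3LYP-D3(BJ)/def2-SVP in the gas phase. The pair of basis sets contributes a reaction energy of -89.3 kcal/mol in electronic energy between the separate, relaxed molecules of the two sides at M06-2X/6-31G(d)//B3LYP-D3(BJ)/def2-SVP in the gas phase. Its second member brings a reaction energy of -84.5 kcal/mol in electronic energy between the separate, relaxed molecules of the two sides at M06-2X/6-311+G(d,p)//B3LYP-D3(BJ)/def2-SVP in the gas phase. The last entry is a reaction energy of -90.7 kcal/mol in electronic energy between the separate, relaxed molecules of the two sides at ωB97X-D/def2-TZVP//B3LYP-D3(BJ)/def2-SVP in the gas phase.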